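`N#Cc1ccc([C:8]2=[CH:6][C@@H:9]([SiH3:3])[CH:2]=[CH:7]2)cc1`

A: The silyl group stands on C9, a ring carbon that also carries one hydrogen. The cyanophenyl group stands on C8, and C6 lies between these two carbons. C2, the other ring neighbour of C9, carries only a hydrogen. The step as drawn is `N#Cc1ccc([C:8]2=[CH:6][C@@H:9]([SiH3:3])[CH:2]=[CH:7]2)cc1>>N#Cc1ccc([C:8]2=[CH:7][C@H:2]([SiH3:3])[CH:9]=[CH:6]2)cc1`.

B: Which bonds change?

A: Si3-C2 forms and Si3-C9 breaks. C9-C6 rises to a double bond, and so does C7-C8. C2-C7 drops to a single bond, and so does C8-C6.

B: And the cyanophenyl group?

A: It stays on C8 on both sides, and the five-membered ring stays whole. As drawn, from left to right, this step is a [1,5]-sigmatropic shift of a silyl group around a cyclopentadiene ring.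

B: Where was the geometry found?

A: The saddle point and the minima on both sides were optimised at B3LYP-D3(BJ)/def2-SVP in gas phase. Every other level is a single point on those geometries.

B: Then two questions are open. How high is the saddle point above the reactant, and how far does that number differ from level to level? What energy lies between the two sides?

A: For the energies, the level is B3LYP-D3(BJ)/def2-SVP in the gas phase and the energies are given in electronic energy, unless something else is named; a barrier is counted from the reactant at its lowest located minimum.

B: Begin with the shifts. What does M06-2X/6-311+G(d,p) do to the barrier?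

A: In electronic energy in the gas phase, the change from B3LYP-D3(BJ)/def2-SVP to M06-2X/6-311+G(d,p)//B3LYP-D3(BJ)/def2-SVP lowers the barrier, counted from the reactant at its lowest located minimum, by 1.9 kcal/mol.

B: And M06-2X/def2-TZVP, with its other basis set?

A: In electronic energy in the gas phase, the change from B3LYP-D3(BJ)/def2-SVP to M06-2X/def2-TZVP//B3LYP-D3(BJ)/def2-SVP lowers the barrier, counted from the reactant at its lowest located minimum, by 2.7 kcal/mol.

B: And the next one?

A: In electronic energy in the gas phase, the change from B3LYP-D3(BJ)/def2-SVP to ωB97M-V/def2-TZVP//B3LYP-D3(BJ)/def2-SVP lowers the barrier, counted from the reactant at its lowest located minimum, by 1.6 kcal/mol.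

B: Two remain. What happens at each?

A: In electronic energy in the gas phase, the change from B3LYP-D3(BJ)/def2-SVP to ωB97X-D/def2-SVP//B3LYP-D3(BJ)/def2-SVP moves the barrier, counted from the reactant at its lowest located minimum, by 0.1 kcal/mol, which counts as about the same. For the second of that pair, in electronic energy in the gas phase, the change from B3LYP-D3(BJ)/def2-SVP to ωB97X-D/def2-TZVP//B3LYP-D3(BJ)/def2-SVP moves the barrier, counted from the reactant at its lowest located minimum, by 0.6 kcal/mol, which counts as about the same.

B: What are the barriers themselves, in that same order of levels?

A: On the geometries optimised at B3LYP-D3(BJ)/def2-SVP, the saddle point's and those of the minima on both sides, the barrier in electronic energy above the reactant at its lowest located minimum in the gas phase comes to 14.2 kcal/mol at B3LYP-D3(BJ)/def2-SVP, 12.2 kcal/mol at M06-2X/6-311+G(d,p), 11.5 kcal/mol at M06-2X/def2-TZVP, 12.6 kcal/mol at ωB97M-V/def2-TZVP, 14.0 kcal/mol at ωB97X-D/def2-SVP and 13.5 kcal/mol at ωB97X-D/def2-TZVP.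

B: Now the two sides. Each carries the silyl group and the cyanophenyl group on the ring, with one ring carbon between them. What energy separates them?

A: The calculation gives a 0.0 kcal/mol reaction energy in electronic energy between the separate, relaxed molecules of the two sides at B3LYP-D3(BJ)/def2-SVP in the gas phase. Next comes a 0.0 kcal/mol reaction energy in electronic energy between the separate, relaxed molecules of the two sides at M06-2X/6-311+G(d,p)//B3LYP-D3(BJ)/def2-SVP in the gas phase. Then there is a 0.0 kcal/mol reaction energy in electronic energy between the separate, relaxed molecules of the two sides at M06-2X/def2-TZVP//B3LYP-D3(BJ)/def2-SVP in the gas phase. The next entry is a 0.0 kcal/mol reaction energy in electronic energy between the separate, relaxed molecules of the two sides at ωB97M-V/def2-TZVP//B3LYP-D3(BJ)/def2-SVP in the gas phase. After it stands a 0.0 kcal/mol reaction energy in electronic energy between the separate, relaxed molecules of the two sides at ωB97X-D/def2-SVP//B3LYP-D3(BJ)/def2-SVP in the gas phase. The series closes with a 0.0 kcal/mol reaction energy in electronic energy between the separate, relaxed molecules of the two sides at ωB97X-D/def2-TZVP//B3LYP-D3(BJ)/def2-SVP in the gas phase.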